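`N#CC[N:3]=[N+:5]=[N-:8].C/[CH:9]=[CH:1]\C#N>>C[C@H:9]1[N:8]=[N:5][N:3](CC#N)[C@H:1]1C#N`

`N#CC[N:3]=[N+:5]=[N-:8].CC/[CH:1]=[CH:9]\C>>CC[C@@H:1]1[N:3](CC#N)[N:5]=[N:8][C@@H:9]1C`

The two reactions drawn here belong to one class: read from left to right, each is a 1,3-dipolar cycloaddition of an azide to an alkene.

The single change between the two structures is the group on C1 of the alkene: the cyano member has a cyano group there, the ethyl member an ethyl group. That group sits directly on a reacting atom: C1 is an alkene carbon that takes up a new bond. The other alkene carbon, C9, carries a methyl group in both members, and each of C1 and C9 bears one hydrogen. The partner is the same in both: azidoacetonitrile, a chain of three nitrogens in which N3 bears a cyanomethyl group, N5 the formal positive charge and N8 the formal negative charge. In both reactions two bonds form, N3-C1 and N8-C9, and no bond breaks outright. C1-C9 drops to a single bond. N3-N5 drops to a single bond as well, and N5 and N8 are joined by a double bond in the drawn product. Each product is a triazoline, a five-membered ring of N3, N5, N8, C9 and C1: N3 keeps the cyanomethyl group, C9 the methyl group and C1 the cyano or ethyl group of its member.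

Gaps of 1.0 kcal/mol or less are left uncalled; the two barriers have the same kind of zero: the separated molecules; the barriers are given in electronic energy, in the gas phase; no structure is optimised anew for either level: the geometries are those of B3LYP-D3(BJ)/def2-SVP. At B3LYP-D3(BJ)/def2-SVP one finds a barrier of 14.1 kcal/mol for the cyano member and of 11.3 kcal/mol for the ethyl member; the gap is 2.8 kcal/mol, and the lower barrier is the ethyl member's. At ωB97M-V/def2-TZVP, the cyano member has a barrier of 20.4 kcal/mol and the ethyl member one of 17.7 kcal/mol: the two lie 2.7 kcal/mol apart, and the ethyl member has the lower barrier. Going from B3LYP-D3(BJ)/def2-SVP to ωB97M-V/def2-TZVP, the barrier of the cyano member moves by +6.3 kcal/mol, that of the ethyl member by +6.4 kcal/mol; the ethyl member's barrier less the cyano member's makes a gap of -2.8 kcal/mol before the change and of -2.7 kcal/mol after, a move of 0.1 kcal/mol. Taking the counted pairs of the class together, 490 pairs of 505 reactions, barriers move by 6.2 kcal/mol in the median, gaps by 0.4 kcal/mol, each taken without its sign; in eight of ten pairs the gap moves by 0.8 kcal/mol at most; of the 278 pairs whose gap is called at B3LYP-D3(BJ)/def2-SVP, the order at ωB97M-V/def2-TZVP is the same in 240, the reverse in none and too close to call in 38; this pair is one of those counted. For a further pair of this class, the gap at B3LYP-D3(BJ)/def2-SVP carries over to ωB97M-V/def2-TZVP as it is, within 0.8 kcal/mol in eight cases of ten; the barriers themselves move at least twice as far: 6.2 kcal/mol in the median against 0.4 kcal/mol; how true either level is lies outside these numbers. Worked on this pair: a move of 0.1 kcal/mol, within the allowance of 0.8 kcal/mol; the ethyl member has the lower barrier at B3LYP-D3(BJ)/def2-SVP and at ωB97M-V/def2-TZVP alike: the order holds.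

How often such an estimate holds was counted on some computed cases of the class; for further cases it may hold less often.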